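The bonds to be broken, and those to be made double, are read from the labelled reaction `C[C:9]1(C)[C:3](=O)[O:8][C@H:7]1c1ccccc1Cl>>C[C:9](C)=[C:3]=O.Clc1ccccc1[CH:7]=[O:8]`. The step drawn here, read from left to right, is a [2+2] cycloreversion of a beta-lactone to a ketene and a carbonyl compound. The reactant is a beta-lactone, a four-membered ring of three carbons and one oxygen. In it the carbonyl carbon C3 bears an exocyclic oxygen and is bonded to the ring oxygen O8 and to C9. C9 carries two methyl groups and is joined to C7. C7 carries a hydrogen and an ortho-chlorophenyl group, is bonded to O8, and is the stereocentre of the drawing. The product side holds two separate molecules. One is dimethylketene, a chain of C9, C3 and an oxygen joined by two double bonds, with both methyl groups on C9. The other is ortho-chlorobenzaldehyde, whose formyl carbon C7 bears a hydrogen and the aryl ring and is no stereocentre. C9-C7 breaks. O8-C3 breaks. C9-C3 rises to a double bond. C7-O8 rises to a double bond. Neither product holds a bond between atoms that are unbonded in the reactant. Electronic energies in the gas phase are used throughout; a reaction energy is the difference between the separate, relaxed molecules of the two sides; one set of geometries, optimised at B3LYP-D3(BJ)/def2-SVP, serves both levels. At B3LYP/def2-SVP this step's reaction energy is 26.8 kcal/mol; at B3LYP-D3(BJ)/def2-SVP it is 35.4 kcal/mol: a shift of +8.6 kcal/mol. Over 167 counted steps of this class, the median shift is +5.4 kcal/mol, with eight of ten between +3.8 kcal/mol and +6.6 kcal/mol; among those counted, this step lies over that span. For a further step of this class, the reaction energy at B3LYP-D3(BJ)/def2-SVP is estimated as the one at B3LYP/def2-SVP plus 5.4 kcal/mol; the margin is 1.6 kcal/mol, as far as that span reaches from the median; it is the shift's spread that the margin measures: how near either level comes to the true value is another matter. This step by the rule: 26.8 kcal/mol plus 5.4 kcal/mol comes to 32.2 kcal/mol; the calculation at B3LYP-D3(BJ)/def2-SVP has 35.4 kcal/mol, a gap of 3.2 kcal/mol, outside the margin.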